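What the forecaster had: the drawn reaction, `[C@@H]1(n2c3[c:7]([Cl:6])ncnc3nc2)CN(S(c2ccc(cc2)[N+]([O-])=O)(=O)=O)c2c(cccc2)CO1.C[S-:9]>>c1nc2ncn[c:7](c2n1[C@H]1OCc2ccccc2N(S(=O)(c2ccc(cc2)[N+](=O)[O-])=O)C1)[S:9]C.[Cl-:6]`, and the bonds that change. What it lacked: every number of the calculation. What happens here is an attack by an anion at a halogen-bearing aromatic carbon.

In the substrate C7 bears Cl6, and in the product C7 bears S9. So C7-S9 forms and C7-Cl6 breaks.

The forecaster reasoned that the ring around C7 would be strongly electron-poor, with two ring nitrogens able to take up the negative charge. It thought that the fused imidazole would add a further pull, and it expected the distant nitrobenzenesulfonyl group to have little direct effect on C7. The forecaster argued that a bare anion would face almost nothing at such a carbon. The forecaster assumed that in the gas phase the thiolate would first bind to the substrate through contacts with polarized hydrogens on carbon. Part of that binding would have to be given up for S9 to reach C7, and that cost should create the barrier. The forecaster judged the thiolate soft and only moderately basic, and it reasoned that this would add to the barrier.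

For the bond lengths, the forecaster expected chloride to be a good leaving group. It expected the adduct with sulfur and chlorine both on C7 to be shallow or nearly absent. The transition state should then lie close to the addition step. C7-S9 should be clearly longer there than a finished bond. C7-Cl6 should be stretched, with C7 puckering and electron density entering the antibonding orbital of that bond.

Now to the calculation. The coordinates and energies were computed with a neural network potential named OrbMol v2. Throughout, barriers count from the partners' complex, in gas-phase electronic energy.

The step has a barrier of 6.8 kcal/mol. The blind guess of 11.0 kcal/mol for the barrier was 4.2 kcal/mol too high. Next comes a reaction energy of -36.2 kcal/mol, between the minima at either end, with the products together as one complex. The barrier starts from a single conformer and arrangement of the partners, and a lower one is not ruled out.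

Then the bonding itself. GFN2-xTB gave both the charges and the Wiberg bond orders. The two changing bonds carry a bond order of 0.32 for C7-S9 at the saddle point and a bond order of 0.89 for C7-Cl6.

On to the distances. The sulfur side has C7-S9 of length 1.76 Å at the path's product end and C7-S9 measuring 2.43 Å in the transition state. The forecast of 2.20 Å for C7-S9 was 0.23 Å too short. The chlorine side has C7-Cl6 at 1.74 Å at the start of the path and C7-Cl6 measuring 1.80 Å in the transition structure. The forecast of 1.90 Å for C7-Cl6 proved 0.10 Å too long. The potential approximates ωB97M-V/def2-TZVPD. To match DFT on steps of this kind, the energy of the saddle point was lowered by three tenths of a kcal/mol.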